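Which groups sit on the reacting atoms of `C/[CH:9]=[CH:3]/[CH:2]=[CH:7]/C.CC[C:6](C)=[S:8]>>CC[C@:6]1(C)[C@@H:9](C)[CH:3]=[CH:2][C@@H:7](C)[S:8]1`? In the diene `C/[CH:9]=[CH:3]/[CH:2]=[CH:7]/C`, a methyl group sits on each end, on C9 and on C7, and both double bonds are drawn trans. In `CC[C:6](C)=[S:8]`, C6 bears an ethyl group and a methyl group, and S8 is bonded to C6 alone. As drawn, from left to right, this step is a hetero-Diels-Alder reaction of a diene with a thiocarbonyl compound.

Which bonds change? Two bonds form, C9-C6 and C7-S8. C6-S8 drops to a single bond, C9-C3 drops to a single bond, C2-C7 drops to a single bond, and C3-C2 rises to a double bond.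

What is new in the product `CC[C@@:6]1(C)[S:8][C@H:7](C)[CH:2]=[CH:3][C@@H:9]1C`? It has a new six-membered ring that holds one sulfur atom. C6 now bears its ethyl and methyl groups along with C9 and S8, C9 and C7 each bear a hydrogen and a methyl group, and S8 links C6 to C7.

What shape does the saddle point have? Its reacting atoms form a ring of six atoms, and the transition state is exo, with the ethyl group as the reference group.

Electronic energies in the gas phase, barriers from the separated molecules; both levels on geometries from B3LYP-D3(BJ)/def2-SVP.

The barrier of this step: 12.9 kcal/mol at M06-2X/def2-TZVP; 13.9 kcal/mol at ωB97M-V/def2-TZVP; the move, +1.0 kcal/mol.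

Computed alike, 148 steps of its class show a median move of +0.6 kcal/mol; eight of ten are found in the span from -0.5 kcal/mol to +1.2 kcal/mol: this step lies inside that span.

The class moves by +0.6 kcal/mol in the median, by less than its allowance; on a single step the median may help or not; for a next step computed alike expect the barrier at ωB97M-V/def2-TZVP within 1.1 kcal/mol of its barrier at M06-2X/def2-TZVP plus the class's median: eight of ten or more of the counted steps lay inside.

With no median added, this step's two barriers, 12.9 kcal/mol and 13.9 kcal/mol, are 1.0 kcal/mol apart; after the median is added the sum, 13.5 kcal/mol, stands 0.4 kcal/mol away, within the allowance.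

This step does not belong to the 148 steps counted.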